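Two bonds have to be made in `CS(=O)(=O)[N:6]=[N+:3]=[N-:7].CC/[CH:1]=[CH:9]/[N+](=O)[O-]>>CC[C@H:1]1[N:6](S(C)(=O)=O)[N:3]=[N:7][C@@H:9]1[N+](=O)[O-]`: N6-C1 and N7-C9. On the left, N6 is the azide nitrogen that carries the methanesulfonyl group and N7 is the terminal nitrogen of the azide. C1 is the alkene carbon with the ethyl group, and C9 is the alkene carbon with the nitro group. C1-C9 drops to a single bond, and N6-N3 drops to a single bond. In the product, C1, N6, N3, N7 and C9 make a ring of five atoms.

As drawn, from left to right, this step is a 1,3-dipolar cycloaddition of an azide to an alkene.

Which structures do the energies rest on? The saddle point and the minima on both sides were optimised at B3LYP-D3(BJ)/def2-SVP, and every other level here is a single point on those geometries. At the saddle point, the reacting atoms form a ring of five atoms.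

That leaves three open questions. How far does a change of level shift the barrier of this step? How high is the barrier at each level? What reaction energy does each level assign to the two sides?

The setting, unless another is named: electronic energy, B3LYP-D3(BJ)/def2-SVP, the gas phase, with a barrier measured from the separated molecules.

What happens to the barrier on going to PBE0-D3(BJ)/def2-SVP? In the calculation, with B3LYP-D3(BJ)/def2-SVP as the reference, PBE0-D3(BJ)/def2-SVP//B3LYP-D3(BJ)/def2-SVP moves the barrier, counted from the separated molecules, by no more than 0.4 kcal/mol, in electronic energy in the gas phase: the two values count as about the same.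

And on going to ωB97X-D/def2-SVP? For this single point, with B3LYP-D3(BJ)/def2-SVP as the reference, ωB97X-D/def2-SVP//B3LYP-D3(BJ)/def2-SVP gives a barrier, counted from the separated molecules, that is 5.0 kcal/mol higher, in electronic energy in the gas phase.

With both shifts settled, what are the barriers themselves? On the geometries optimised at B3LYP-D3(BJ)/def2-SVP, the saddle point's and those of the minima on both sides, the barrier in electronic energy above the separated molecules in the gas phase comes to 9.3 kcal/mol at B3LYP-D3(BJ)/def2-SVP, 9.7 kcal/mol at PBE0-D3(BJ)/def2-SVP and 14.3 kcal/mol at ωB97X-D/def2-SVP.

What remains is the energy between the two sides of the drawn equation, taken in the same order of levels. The step starts with a -25.8 kcal/mol reaction energy between the separate, relaxed molecules of the two sides, in electronic energy at B3LYP-D3(BJ)/def2-SVP in the gas phase.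

Next in the list comes a -33.0 kcal/mol reaction energy between the separate, relaxed molecules of the two sides, in electronic energy at PBE0-D3(BJ)/def2-SVP//B3LYP-D3(BJ)/def2-SVP in the gas phase.

Closing the list, the calculation arrives at a -31.9 kcal/mol reaction energy between the separate, relaxed molecules of the two sides, in electronic energy at ωB97X-D/def2-SVP//B3LYP-D3(BJ)/def2-SVP in the gas phase. Outside that comparison, for steps of this kind the more reliable ωB97M-V/def2-TZVP puts the reaction energy about 4 kcal/mol higher than ωB97X-D/def2-SVP does, which would make it about -28 kcal/mol for this step. ωB97M-V/def2-TZVP also gives this step a barrier of 17.1 kcal/mol.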